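`Fc1ccc([C@H:6]2[CH:8]=[CH:2][S:7]2)cc1>>Fc1ccc(/[CH:6]=[CH:8]/[CH:2]=[S:7])cc1`

`CC[C@@H:6]1[CH:8]=[CH:2][S:7]1>>CC/[CH:6]=[CH:8]/[CH:2]=[S:7]`

As drawn, from left to right, either reaction is a four-electron ring opening of a 2H-thiete.

In both the 4-fluorophenyl member and the ethyl member, the reactant holds a four-membered ring of one sulfur and three carbons. Walking round that ring, S7 is bonded to C2 and to C6, C2 carries the ring's carbon-carbon double bond to C8, and C8 is bonded to C6, the one saturated ring carbon. The same bonds change in both reactions. S7-C6 breaks, and the ring opens. S7-C2 rises to a double bond, C8-C6 rises to a double bond, and C2-C8 drops to a single bond. The one group changed sits on C6: a benzene ring with a fluorine para to the point of attachment in the 4-fluorophenyl member, a two-carbon chain in the ethyl member. In both, that group is bonded directly to the atom that loses its bond to sulfur. C6 also carries one hydrogen and is a stereocentre in each reactant; in the products it is an alkene carbon. Each product is an open-chain thioaldehyde: S7 doubly bonded to C2 at one end, then C8, then C6 with the group at the other end, the C8-C6 double bond drawn trans.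

Every barrier below is an electronic energy in the gas phase; no structure is optimised anew for either level: the geometries are those of B3LYP-D3(BJ)/def2-SVP; a gap is called only where it is larger than 1.0 kcal/mol; either member's barrier starts from the reactant at its lowest located minimum.

The barriers at M06-2X/def2-TZVP are 21.0 kcal/mol for the 4-fluorophenyl member and 27.3 kcal/mol for the ethyl member: the 4-fluorophenyl member has the lower barrier, by 6.3 kcal/mol.

At ωB97M-V/def2-TZVP, the 4-fluorophenyl member has a barrier of 21.6 kcal/mol and the ethyl member one of 27.0 kcal/mol: the 4-fluorophenyl member has the lower barrier, by 5.4 kcal/mol.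

With the change of level the 4-fluorophenyl member's barrier moves by +0.6 kcal/mol and the ethyl member's by -0.3 kcal/mol; the gap, the ethyl member's barrier less the 4-fluorophenyl member's, goes from +6.3 kcal/mol to +5.4 kcal/mol: a move of 0.9 kcal/mol.

For the 114 pairs counted in this class, which 91 reactions make up, barriers move by 0.2 kcal/mol in the median, gaps by 0.1 kcal/mol, each taken without its sign; in eight of ten pairs the gap moves by 0.7 kcal/mol at most; of the 71 pairs whose gap is called at M06-2X/def2-TZVP, the order at ωB97M-V/def2-TZVP is the same in 71, the reverse in none and too close to call in none; this pair is one of those counted.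

As for a further pair of this class, the gap at ωB97M-V/def2-TZVP is usually found within 0.7 kcal/mol of the gap at M06-2X/def2-TZVP; against a gap's 0.1 kcal/mol, a barrier's own median move is 0.2 kcal/mol: twice as much or more; the 0.7 kcal/mol comes from the spread of the gaps' moves and says nothing of the error of either level.

With 0.9 kcal/mol, the move of this pair's gap lies beyond the allowance of 0.7 kcal/mol; the 4-fluorophenyl member has the lower barrier at M06-2X/def2-TZVP and at ωB97M-V/def2-TZVP alike: the order holds.

How often such an estimate holds was counted on some computed cases of the class; for further cases it may hold less often.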